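Student: Which bonds change in this step, and what margin should I keep on the barrier of a further step of its class?

Tutor: Let us start with the ring of five reacting atoms at the saddle point, and read its members off the reaction as drawn: `CC/[CH:9]=[N+:7](/C)[O-:3].FC(F)(F)[C:2]#[N:4]>>CC[C@@H:9]1[N:7](C)[O:3][C:2](C(F)(F)F)=[N:4]1`. The step drawn here, read from left to right, is a 1,3-dipolar cycloaddition of a nitrone to a cyano group. In the nitrone, C9 is double-bonded to N7 and carries an ethyl group and a hydrogen. N7 carries a methyl group and O3, with a formal positive charge on N7 and a formal negative charge on O3. The other molecule is trifluoroacetonitrile: C2 bears a trifluoromethyl group and is triple-bonded to N4. C9 and O3 are the two ends of the three-atom unit C9, N7, O3, and they meet the two atoms of the triple bond. Two bonds form between the molecules, C9-N4 and O3-C2. C9-N7 drops to a single bond, and N4-C2 drops from a triple to a double bond. The product is a five-membered ring with no formal charge on any atom. C9 now bears four different neighbours, hydrogen, the ethyl group, N7 and N4, and is a stereocentre. C2 now bears O3 and the trifluoromethyl group beside its double bond to N4.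

B3LYP-D3(BJ)/def2-SVP for energies, geometries and harmonic frequencies alike, ideal gases at 298.15 K and 1 atm each; in this class two molecules meet at the saddle point, and barriers count from the separated molecules. From electronic to Gibbs free energy a barrier adds three changes: zero-point energy, thermal enthalpy, and entropy times minus the temperature. This step shows 2.3 kcal/mol as electronic barrier and 15.5 kcal/mol in free energy, hence a correction of +13.2 kcal/mol. Taken alone the entropy term amounts to +12.5 kcal/mol; joining two freely moving molecules into one unit at the saddle point trades translation and rotation for vibration. The class is counted over 57 steps: their median correction is +14.1 kcal/mol, and four in five of them fall between +13.5 kcal/mol and +14.8 kcal/mol; the step told here lies under that range. The class's lesson for a further step: electronic barrier plus 14.1 kcal/mol for the barrier in free energy; a margin of 0.7 kcal/mol covered at least four in five counted steps. Tried on this step: 2.3 kcal/mol and 14.1 kcal/mol add up to 16.4 kcal/mol; the calculation gives 15.5 kcal/mol: 0.9 kcal/mol off, outside the margin.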